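Which bonds change, and between which labelled atoms, in the step `COC(=O)[C:10]1=[C:3](F)[N:8](C)[C:2](=[O:9])[C:6]1=[O:5]>>COC(=O)[C:10](/[C:3](F)=[N:8]/C)=[C:6]=[O:5].[C-:2]#[O+:9]`?

The step drawn here, read from left to right, is a loss of carbon monoxide from a pyrrole-2,3-dione to an imidoylketene.

The reactant `COC(=O)[C:10]1=[C:3](F)[N:8](C)[C:2](=[O:9])[C:6]1=[O:5]` is a five-membered ring of C10, C3, N8, C2 and C6. C3 bears fluorine, N8 bears a methyl group and C10 bears the methyl ester group, with a ring double bond joining C3 and C10. C2 and C6 are neighbouring carbonyl carbons: C2 bears O9, C6 bears O5, and the other ring bond of C2 goes to N8. Two bonds break, N8-C2 and C2-C6, the two ring bonds at C2. The ring opens, and C2 and O9 end up as carbon monoxide, `[C-]#[O+]`, with a triple bond between these two atoms. In the open chain, N8-C3 rises to a double bond, C10-C3 drops to a single bond and C6-C10 rises to a double bond. C6 now bears C10 and O5 alone, as the ketene carbon of `C/N=C(\F)C(=C=O)C(=O)OC`.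

In this class one molecule passes through the saddle point; level, geometries and harmonic frequencies: B3LYP-D3(BJ)/def2-SVP, gas phase; both barriers count from the reactant at its lowest located minimum. Vibrations keep half a quantum each even at absolute zero: the zero-point energy; its change on the way to the saddle point goes into the barrier. This step's barrier is 38.6 kcal/mol in electronic energy and 35.4 kcal/mol with zero-point energy: a correction of -3.2 kcal/mol. Among 220 steps of this class the correction runs from -3.7 kcal/mol to -3.2 kcal/mol in four cases of five, with -3.5 kcal/mol as its median; the step told here lies at the upper end of that range. A margin of 0.3 kcal/mol around the electronic barrier less 3.5 kcal/mol took in at least four in five of these steps: keep it for a further step. What the median correction gives here, 35.1 kcal/mol, misses the computed 35.4 kcal/mol by 0.3 kcal/mol: inside the margin.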